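On seeing `CC(C)(C)[O-:4].C[CH2:5][S+:1](C)C>>CC(C)(C)[O:4][CH2:5]C.C[S:1]C`, the forecaster thought of an anion and a cation drawn into one pair. As drawn, from left to right, this step is a bimolecular nucleophilic substitution at an onium salt by an anion. Partner A is `CC(C)(C)[O-:4]`, which bears O4, and partner B is `C[CH2:5][S+:1](C)C`, which bears S1 and C5.

What can be read from the drawing alone? O4 bears the negative charge and S1 the positive one. The tert-butyl group stands on O4. S1 carries two methyl groups and an ethyl group, whose methylene carbon is C5. O4-C5 forms and C5-S1 breaks, and `CSC` leaves as a neutral molecule.

The forecaster reasoned that electrostatic attraction would hold the pair together in its complex. A barrier counted from that complex should look higher for it. The forecaster expected the tert-butyl group to make the approach of O4 to C5 harder, and that should add to the barrier. On the other side, the forecaster judged the departing neutral sulfide an excellent leaving group. The forecaster argued that the loss of both charges along the path should release considerable energy. The transition state should therefore come early. With a good leaving group and an early transition state, C5-S1 should be clearly stretched at the saddle point. O4-C5 should still be long, since the oxygen anion would have only partly engaged the carbon. Weighing these effects, the forecaster guessed a single figure for the barrier. It also guessed one length for each of the two bonds.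

What has to be known before any of this can be tested? Every energy needs a convention: unless something else is named, an energy here is a free energy (low modes after Grimme, 1 M) at B3LYP-D3(BJ)/def2-TZVP on geometries from B3LYP-D3(BJ)/ma-def2-SVP (with p functions on hydrogen) in a conductor-like polarizable continuum model of acetonitrile and a barrier is counted from the complex of the two partners; the geometries were optimised in that medium too. How much does each partner have to spend to reach the saddle point, and how much comes back between them? The electronic distortion energy of partner B at B3LYP-D3(BJ)/ma-def2-SVP (with p functions on hydrogen) in a conductor-like polarizable continuum model of acetonitrile, 16.3 kcal/mol, is larger than that of partner A, 0.3 kcal/mol. Set against that stands an electronic interaction energy of -10.2 kcal/mol between the two distorted partners at the transition state at B3LYP-D3(BJ)/ma-def2-SVP (with p functions on hydrogen) in a conductor-like polarizable continuum model of acetonitrile. How high is the climb from the complex, and how firmly can that height be stated? On the geometries optimised at B3LYP-D3(BJ)/ma-def2-SVP (with p functions on hydrogen), the saddle point's and those of the minima on both sides, the barrier in free energy (low modes after Grimme, 1 M) above the complex of the two partners in a conductor-like polarizable continuum model of acetonitrile comes to 14.7 kcal/mol at B3LYP-D3(BJ)/ma-def2-SVP (with p functions on hydrogen), 18.5 kcal/mol at PBE0-D3(BJ)/def2-TZVP, 19.8 kcal/mol at ωB97M-V/def2-TZVP, 20.2 kcal/mol at ωB97X-D/def2-TZVP and 15.7 kcal/mol at B3LYP-D3(BJ)/def2-TZVP. The blind forecast of 18.0 kcal/mol for the barrier in free energy (low modes after Grimme, 1 M) above the complex of the two partners at B3LYP-D3(BJ)/def2-TZVP//B3LYP-D3(BJ)/ma-def2-SVP (with p functions on hydrogen) in a conductor-like polarizable continuum model of acetonitrile turned out 2.3 kcal/mol too high. And what separates the two ends of the step? Across the whole step the calculation has a reaction energy of -34.5 kcal/mol in free energy (low modes after Grimme, 1 M) between the minima at the two ends of the path at B3LYP-D3(BJ)/def2-TZVP//B3LYP-D3(BJ)/ma-def2-SVP (with p functions on hydrogen) in a conductor-like polarizable continuum model of acetonitrile.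

Energies say nothing yet about the shape of the saddle point, so the bonds must be asked directly. What happens to the bond that breaks? The optimised structures have a C5-S1 distance of 1.83 Å at the reactant end of the path and a C5-S1 distance of 2.22 Å at the transition state. The forecast of 2.35 Å for C5-S1 turned out 0.13 Å too long, which counts as a hit. And the bond that forms? For this one the calculation holds an O4-C5 distance of 1.42 Å at the product end of the path and an O4-C5 distance of 2.24 Å at the transition state. The forecast of 2.15 Å for O4-C5 turned out 0.09 Å too short, which counts as a hit.

Lengths alone leave the electrons out of account. Which pair of frontier orbitals lies closer? The gap from the HOMO of partner A to the LUMO of partner B at B3LYP-D3(BJ)/ma-def2-SVP (with p functions on hydrogen), 4.4 eV, is smaller than the gap from the HOMO of partner B to the LUMO of partner A at B3LYP-D3(BJ)/ma-def2-SVP (with p functions on hydrogen), 9.6 eV. How much charge has crossed by the saddle point? A definition comes first: by bond order is meant the Wiberg bond order in the IAO basis, by charge the IAO charge, at B3LYP-D3(BJ)/ma-def2-SVP (with p functions on hydrogen). On that footing, partner A has given up 0.25 e of charge at the transition state, and partner B has taken up 0.25 e of charge at the transition state. Where does it show, atom by atom? For the oxygen the two values are a charge of -0.91 e on O4 at the reactant end of the path and a charge of -0.83 e on O4 at the transition state. For the sulfur they are a charge of 0.71 e on S1 at the reactant end of the path and a charge of 0.41 e on S1 at the transition state. For the carbon between them they are a charge of -0.33 e on C5 at the reactant end of the path and a charge of -0.12 e on C5 at the transition state.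

One question remains: what does the path look like, and how far have the bonds come at its top? Along the path the bonds change in one stage. The saddle point carries O4-C5 with a bond order of 0.28 at the transition state and C5-S1 with a bond order of 0.56. Measured against the whole change, O4-C5 stands at 26% of its change in bond order, and C5-S1 stands at 42% of its change in bond order. At the transition state, O4-C5 is less advanced than C5-S1. The two forming and breaking bonds have made 34% of their change in bond order on average at the transition state. As to the look of the transition state, the blind forecast that the transition state would be early holds: the transition state is early.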